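The forecaster could see the structures and the bonds that change, but it could see no number of the calculation. The reaction as drawn is `[n:1]1nn(-c2ccccc2)c(c2cccc(c12)C(=O)N)=O.[CH3:5][Cl:4]>>c12c(n(-c3ccccc3)n[n+:1]([CH3:5])c1c(C(N)=O)ccc2)=O.[Cl-:4]`. In the substrate, N1 is bonded to one ring nitrogen and one ring carbon, and the carboxamide group stands on the ring carbon next to the one that bears N1. In chloromethane, C5 carries Cl4. N1-C5 forms and C5-Cl4 breaks. The product side has a formal positive charge on N1 and a chloride ion.

What happens here is a halide displacement at carbon by the ring nitrogen of a pyridine-type heteroarene.

The forecaster reasoned that two neutral partners would give a cation and an anion, and that nothing would screen that charge separation. It judged N1 a poor nucleophile. It reasoned that the lone pair of N1 would have substantial s character in an electron-poor ring system. The forecaster assumed that an amide hydrogen would be held toward N1 and would have to be partly given up. All of this should push the barrier above that of a simple pyridine-type nucleophile. Some relief was expected from delocalisation around the positive charge. The forecaster also pictured the amide hydrogen reaching the departing chloride, but it expected only a modest reduction from that imperfect contact. For the geometry, the forecaster inferred a product-like transition state from the weak nucleophile and the charge-separating step. It expected C5-Cl4 to be stretched beyond its normal length. It expected N1-C5 to be clearly longer than a finished bond to a methyl group.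

The source of the coordinates and energies is OrbMol v2, which is a neural network potential. For the energies, barriers start from the partners' complex, in gas-phase electronic energy, save where noted. The step as drawn has a barrier of 44.7 kcal/mol. The blind forecast of 37.0 kcal/mol for the barrier turned out 7.7 kcal/mol too low. One initial conformer stands behind the barrier.

For the two bonds, charges and Wiberg bond orders are from GFN2-xTB. The saddle point shows a bond order of 0.52 for N1-C5 at the saddle point and a bond order of 0.37 for C5-Cl4. On the side of the bond that breaks, the optimised structures show C5-Cl4 at 1.78 Å in the path's first minimum and C5-Cl4 measuring 2.44 Å at the saddle. The guess of 2.40 Å for C5-Cl4 turned out 0.04 Å too short. For the bond that forms, the computed structures have N1-C5 of length 1.47 Å at the product end of the path and N1-C5 measuring 1.85 Å at the saddle. The forecast of 1.88 Å for N1-C5 came out 0.03 Å too long. The potential approximates ωB97M-V/def2-TZVPD.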